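`COC(=O)c1ccc([S@@:4](=[O:2])[S:3][CH3:9])cc1`

The bonds at stake are H9-O2, H9-C9 and S3-S4, with their heavy atoms all labelled in the reaction as drawn: `COC(=O)c1ccc([S@@:4](=[O:2])[S:3][CH3:9])cc1>>COC(=O)c1ccc([S:4][OH:2])cc1.[S:3]=[CH2:9]`. As drawn, from left to right, this step is a syn elimination of a thiosulfinate over five centres, giving a thiocarbonyl compound and a sulfenic acid. On the left stands one molecule, a benzene ring with two substituents para to each other: a methyl ester group and the thiosulfinate unit, which is attached to the ring through S4. S4 carries O2 by a drawn double bond and S3 by a single bond, and it is a stereocentre as drawn. S3 bears a methyl group whose carbon is C9, and H9 is one of the three hydrogens on C9. On the right stand two molecules. One is the sulfenic acid, in which the ring carries S4, S4 carries O2 by a single bond, and O2 carries the former H9. The other is thioformaldehyde, in which C9 carries two hydrogens and S3 is bonded to C9 alone. H9 passes from C9 to O2: H9-O2 is the new bond and H9-C9 is lost. S3-S4 breaks, and C9-S3 rises to a double bond. Both levels are run on one set of geometries, from B3LYP-D3(BJ)/def2-SVP; a reaction energy is the difference between the separate, relaxed molecules of the two sides; all energies are electronic energies in the gas phase. For this step the calculation gives a reaction energy of 19.7 kcal/mol at B3LYP-D3(BJ)/def2-SVP and of 25.4 kcal/mol at ωB97M-V/def2-TZVP: a shift of +5.7 kcal/mol. For this class (83 counted steps), the median shift is +4.9 kcal/mol and eight of ten fall between +2.8 kcal/mol and +6.3 kcal/mol; this step is among those counted and lies inside that span. For a further step of this class, the class's rule gives its reaction energy at ωB97M-V/def2-TZVP as the one at B3LYP-D3(BJ)/def2-SVP plus 4.9 kcal/mol; the margin is 2.1 kcal/mol, that span's farthest reach from its median; such a margin covers the move from one level to the other and says nothing of the error left at the second. For this step the rule yields 19.7 kcal/mol plus 4.9 kcal/mol, that is 24.6 kcal/mol, against 25.4 kcal/mol at ωB97M-V/def2-TZVP, a gap of 0.8 kcal/mol, inside the margin.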